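As drawn, the reactant `C[C:1](C)=[C:6]([C:5](=O)NO)[NH2:8]` is an alkene whose two carbons carry different sets of groups. C1 bears two methyl groups. C6 bears the amino nitrogen N8 and the carbonyl carbon C5, and C5 in turn carries its oxygen and the hydroxylamino group. In the product `C[C:1](C)([C:5](=O)NO)[C-:6]=[NH2+:8]` the carbonyl carbon is attached to C1, which now holds four carbon substituents, and C6 is left with two neighbours, C1 and N8, drawn with a formal negative charge on C6 and a formal positive charge on N8. Two bonds are redrawn: C5-C1 forms and C5-C6 breaks. The double bond C6-C1 drops to a single bond, and C6-N8 rises to a double bond. The reacting atoms C1, C5 and C6 make up a ring of three atoms at the transition state.

From the structures alone, the forecaster reasoned that the two bond changes would be coupled through one bridged geometry, so that no intermediate should appear between reactant and product. The forecaster argued that conjugation from the amino group through the double bond into the carbonyl group would be given up, but was mistaken to assume such conjugation: both groups sit on C6, so the reactant is cross-conjugated. It reasoned that the product, with its two-coordinate carbon supported only by the neighbouring nitrogen, should be high in energy, so the barrier should be high as well. The forecaster thought that a carbonyl carbon could bridge at some saving compared with an alkyl group. The forecaster inferred that the transition state would resemble the product and would lie late. It reasoned further that the breaking bond should be largely gone there while the forming bond would still be incomplete, so the breaking bond should change earlier along the path.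

Two conventions are needed for what comes next. For the energies, the level is B3LYP-D3(BJ)/def2-SVP in the gas phase and the energies are given in electronic energy, unless something else is named; a barrier is counted from the minimum at the reactant end of the path. For the bonds, by bond order is meant the Wiberg bond order in the IAO basis, by charge the IAO charge.

The place to look at the reactant end of the path is the position of C5 relative to its old and its new partner. The calculation gives the situation there as follows: 2% into the stretch of the path in which the bonds change, the electronic energy at B3LYP-D3(BJ)/def2-SVP in the gas phase stands at 38.0 kcal/mol above the minimum at the reactant end of the path; C5-C1 is 2.22 Å long (bond order 0.09), C5-C6 is 1.50 Å long (0.98).

How high does the path go from there? At the top the calculation gives a 62.9 kcal/mol barrier in electronic energy above the minimum at the reactant end of the path at B3LYP-D3(BJ)/def2-SVP in the gas phase. A single-point evaluation on the same geometries yields a 61.8 kcal/mol barrier in electronic energy above the minimum at the reactant end of the path at ωB97M-V/def2-TZVP//B3LYP-D3(BJ)/def2-SVP in the gas phase. On the height, the blind forecast of 55.0 kcal/mol for the barrier in electronic energy above the minimum at the reactant end of the path at B3LYP-D3(BJ)/def2-SVP in the gas phase came out 7.9 kcal/mol too low.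

Where on the path does this top lie? According to the calculation, the transition state comes at 59% of the stretch of the path in which the bonds change. On its position, the blind forecast that the transition state would be late does not hold: judged by how far the bond changes have come, the transition state is central.

What remains is the same pair of distances at the product end, where C5 should be read against C1 and C6 once again. According to the calculation, 100% into the stretch of the path in which the bonds change, the electronic energy at B3LYP-D3(BJ)/def2-SVP in the gas phase stands at 47.5 kcal/mol above the minimum at the reactant end of the path; C5-C1 is 1.56 Å long (bond order 0.87), C5-C6 is 2.20 Å long (0.07).

Two questions about the course of the path are left. On the number of stages, the blind forecast that the path would run in one stage holds: the path runs in one stage. On the sequence of the two bond changes, the forecast that C5-C6 would change before C5-C1 along the path stays open: the calculation does not settle it.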